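`CO[C@@H:3]1[C:5](=O)[CH:4]=[C:8]1c1ccc(C(F)(F)F)cc1`

Which bonds are made and broken among C3, C4, C5 and C8 in `CO[C@@H:3]1[C:5](=O)[CH:4]=[C:8]1c1ccc(C(F)(F)F)cc1>>CO/[CH:3]=[C:8](\c1ccc(C(F)(F)F)cc1)[CH:4]=[C:5]=O`, and what stands on each side?

The step drawn here, read from left to right, is an electrocyclic ring opening of a cyclobutenone to a vinylketene.

C5-C3 breaks, and the drawing holds no new link between atoms that were apart. C4-C8 drops to a single bond, while C8-C3 and C5-C4 each rise to a double bond.

On the left stands the cyclobutenone, a four-membered carbon ring with the atoms C3, C5, C4 and C8 in that order. Its ring double bond joins C4 and C8, and C5 is a carbonyl carbon. C3 is a stereocentre as drawn and carries a methoxy group and one hydrogen. C4 carries one hydrogen. C8 carries a phenyl ring, and that ring has a trifluoromethyl group para to its point of attachment.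

On the right stands the vinylketene, an open chain that runs C3, C8, C4, C5 and ends in the oxygen on C5. The ketene unit is C4, C5 and that oxygen, and C5 has no hydrogen. C3 is now an alkene carbon with its methoxy group and its hydrogen, and the stereocentre of the left side is gone. The aryl group on C8 is now a branch at the middle of the chain. Across the double bond between C3 and C8, the drawing places the methoxy group trans to C4 and cis to the aryl group.

A reaction energy is the difference between the reactant and the product, each at its lowest located minimum; all energies are electronic energies in the gas phase; the geometries come from B3LYP-D3(BJ)/def2-SVP and stay the same at both levels. This step's reaction energy reads -1.7 kcal/mol at B3LYP-D3(BJ)/def2-SVP and -3.3 kcal/mol at B3LYP-D3(BJ)/def2-TZVP; that is a shift of -1.6 kcal/mol. Over 919 counted steps of this class, shifts run from -2.9 kcal/mol to -0.7 kcal/mol in eight cases of ten, with a median of -1.8 kcal/mol; this step, one of those counted, lies inside that span. For a further step of this class, take 1.8 kcal/mol off the value at B3LYP-D3(BJ)/def2-SVP, and the result estimates that step's reaction energy at B3LYP-D3(BJ)/def2-TZVP, with a margin of 1.1 kcal/mol (how far that span reaches from its median); that margin is on the change of level alone. Applied to this step, the rule turns -1.7 kcal/mol into -3.5 kcal/mol (less 1.8 kcal/mol), where B3LYP-D3(BJ)/def2-TZVP gives -3.3 kcal/mol; the difference, 0.2 kcal/mol, is inside the margin.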